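Which bonds have to be made and broken in `CC/[N:6]=[C:1](\C)[N:4](C(F)F)[C:9](C)=O>>CC[N:6](/[C:1](C)=[N:4]/C(F)F)[C:9](C)=O`? You make C9-N6 and you break C9-N4. The step drawn here, read from left to right, is a 1,3-shift of an acyl group between the two nitrogens of an amidine. What is the reactant? It is an amidine built around C1, which carries a methyl group, a double bond to N6 and a single bond to N4. N6 bears an ethyl group. N4 bears a difluoromethyl group and an acetyl group, whose carbonyl carbon is C9, itself bonded to oxygen and to a methyl group. And the product? In the product, N6 carries the ethyl group, the acetyl group through C9, and C1. N4 carries C1 and the difluoromethyl group, and has no acyl group left. What happens between C1 and the two nitrogens? N4-C1 rises to a double bond, and C1-N6 drops to a single bond. Every barrier is taken from the reactant at its lowest located minimum; the barriers told here are electronic energies, all at B3LYP-D3(BJ)/def2-SVP; a solvent model enters by single points alone, on the geometries optimised in the gas phase. This step's barrier stands at 26.8 kcal/mol in the gas phase and at 23.7 kcal/mol in a conductor-like polarizable continuum model of acetonitrile: the change of medium shifts the barrier by -3.1 kcal/mol. In the class as counted, 86 steps, this change of medium moves the barrier by -2.1 kcal/mol in the median; -3.8 kcal/mol to -0.8 kcal/mol covers eight of ten steps; this step is one of the counted; it lies within that span. Should a further step of the class come up, to get the barrier in the conductor-like model of acetonitrile, take 2.1 kcal/mol off the one in the gas phase, the margin being 1.7 kcal/mol, the span's greatest distance from the median; the margin tells how well the one medium's barrier can stand in for the other's, nothing on the continuum model's accuracy; with 1.7 kcal/mol of margin on 2.1 kcal/mol, eight cases of ten share the sign of the shift, while its size runs from -3.8 kcal/mol to -0.8 kcal/mol. On the present step 26.8 kcal/mol less 2.1 kcal/mol comes out at 24.7 kcal/mol; the calculation in the conductor-like model of acetonitrile gives 23.7 kcal/mol, a distance of 1.0 kcal/mol, inside the margin; had nothing been taken off, 3.1 kcal/mol would lie between the two.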